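A: The forecaster could see the drawn structures and the list of bonds that change. It could see no number of the calculation, neither an energy nor a distance.

B: Then start from the drawing.

A: `C[CH:7]([C:1](=O)[C:8]#N)[C:3](=O)O>>C[CH:7]=[C:1]=O.N#[C:8][C:3](=O)O`

B: Read it for me.

A: C7 carries the methyl group and is bonded to both C1 and C3. C1 is a carbonyl carbon that bears the cyano carbon C8, and C3 is the carbon of the acid group. On the right, C7 and C1 stay together in a ketene, while C8 and C3 leave together as an acid. So two bonds break and one forms: C1-C8 breaks, C7-C3 breaks, C3-C8 forms, and C7-C1 rises to a double bond. The reacting atoms C7, C1, C8 and C3 make a ring of four atoms at the transition state.

B: What did the forecaster make of that?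

A: The forecaster pictured the cyano carbon swinging from C1 onto C3 while C3 detaches from C7. It expected a costly step, since the migrating carbon would have to bridge two carbons at once with poor overlap.

B: Was anything expected to ease that?

A: The forecaster thought the compact, linear cyano group would tolerate the bridging. It reasoned that the developing double bond between C7 and C1 should help, with the methyl on C7 adding to that help. The forecaster assumed that C3 would accept the incoming carbon readily. It judged the step costly all the same.

B: And the geometry?

A: The forecaster expected both C3-C8 and C7-C3 to be partly developed, with the migrating group roughly midway. It reasoned that cleavage of C7-C3 would run slightly ahead of the cyano transfer, so C7-C3 should be somewhat the longer of the two. The forecaster concluded that balanced breaking and forming would give a central transition state.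

B: Now the calculation. What are the terms?

A: Take the convention at the outset: the level is M06-2X/def2-TZVP//B3LYP-D3(BJ)/def2-SVP in the gas phase and the energies are given in electronic energy, unless something else is named; a barrier is counted from the minimum at the reactant end of the path. Across the whole step the calculation has a reaction energy in electronic energy between the minima at the two ends of the path at M06-2X/def2-TZVP//B3LYP-D3(BJ)/def2-SVP in the gas phase that comes to 26.0 kcal/mol.

B: And the climb?

A: The step demands a barrier in electronic energy above the minimum at the reactant end of the path at M06-2X/def2-TZVP//B3LYP-D3(BJ)/def2-SVP in the gas phase that comes to 69.0 kcal/mol. The blind forecast of 44.0 kcal/mol for the barrier in electronic energy above the minimum at the reactant end of the path at M06-2X/def2-TZVP//B3LYP-D3(BJ)/def2-SVP in the gas phase lies 25.0 kcal/mol under the calculated value. The structure at the top of that climb has a single imaginary frequency of 571i cm-1.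

B: Go through the bonds one at a time, beginning with the new one.

A: The path finishes with C3-C8 measuring 1.47 Å at the product end of the path. The optimised saddle geometry has C3-C8 measuring 1.89 Å at the transition state. The forecast of 2.00 Å for C3-C8 is 0.11 Å longer than the calculated value and counts as a hit.

B: The bond to the acid carbon?

A: The path opens with C7-C3 measuring 1.53 Å at the reactant end of the path. The saddle geometry has C7-C3 measuring 1.61 Å at the transition state. The forecast of 2.15 Å for C7-C3 is 0.54 Å longer than the calculated value.

B: That leaves the bond to the cyano carbon.

A: Here the path shows C1-C8 measuring 1.48 Å at the reactant end of the path and then C1-C8 measuring 2.40 Å at the transition state.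

B: Can we go beyond distances?

A: One definition comes in here: by bond order is meant the Wiberg bond order in the IAO basis, by charge the IAO charge, at B3LYP-D3(BJ)/def2-SVP. The saddle geometry carries C3-C8 with a bond order of 0.51 at the transition state, C7-C3 with a bond order of 0.77 and C1-C8 with a bond order of 0.11. C1-C8 has made 89% of its change in bond order, while C7-C3 has made 18% of its change in bond order. C3-C8 has made 52% of its change in bond order. The forecaster's guess that cleavage of C7-C3 would run slightly ahead of the cyano transfer, leaving C7-C3 longer than C3-C8, does not hold.

B: And the sequence along the path?

A: Along the path C1-C8 changes before C3-C8, and along the path C3-C8 changes before C7-C3. Along the path the bonds change in one stage.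

B: Where does that put the structure as a whole?

A: On average the three forming and breaking bonds stand at 53% of their change in bond order at the transition state. As to its overall look, the blind forecast that the transition state would be central holds: this is a central transition state.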